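I read the drawing: `COC(=O)[c:9]1oc(=O)[cH:5][cH:4][cH:2]1.CC(=O)[C:1]#[CH:8]>>COC(=O)[C@:9]12OC(=O)[C@H:5]([CH:4]=[CH:2]1)[CH:8]=[C:1]2C(C)=O`. C9 sits in the ring next to the ring oxygen and carries the ester group. C5 sits next to the ring carbonyl and carries one hydrogen. C4 and C2 lie between them, each with one hydrogen. The ring has six atoms. On the alkyne, C1 carries the acetyl group. C8 is the terminal carbon, with its hydrogen.

I commit to the bookkeeping. Two bonds form, C5-C8 and C9-C1. C5-C4 and C2-C9 drop to single bonds, C1-C8 drops from a triple to a double bond, and C4-C2 rises to a double bond. As drawn, from left to right, this step is a Diels-Alder reaction of a 2-pyrone with an alkyne.

Now the reasoning from the structures alone. The forecaster reasoned that the ring oxygen would build electron density at C5. It expected C9 to be the less nucleophilic end of the ring. The forecaster reasoned that the acetyl group would make C8 the electrophilic end of the alkyne. The forecaster expected nucleophilic C5 to reach for electrophilic C8, with C5-C8 changing before C9-C1. The forecaster expected one stage through a single transition state because withdrawing groups on both partners would limit the polar match. The forecaster judged the transition state to be central because C5-C8 would be largely formed while C9-C1 would stay long. The forecaster reasoned that the ring would have to give up its delocalization. It thought an alkyne would overlap poorly. The forecaster guessed a barrier from these two costs.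

I turn to the calculation. The level is B3LYP-D3(BJ)/def2-SVP in the gas phase and the energies are given in electronic energy, unless something else is named; a barrier is counted from the complex of the two partners. Bond orders are Wiberg bond orders in the IAO basis and charges are IAO charges.

I watch C5 and C8, then C9 and C1. 1% into the stretch of the path in which the bonds change, the electronic energy at B3LYP-D3(BJ)/def2-SVP in the gas phase stands at 10.8 kcal/mol above the complex of the two partners; C5-C8 is 2.55 Å long (bond order 0.07), C9-C1 is 2.75 Å long (0.04).

Where does the transition state lie? The transition state comes at 39% of the stretch of the path in which the bonds change. The blind forecast that the transition state would be central does not hold: judged by how far the bond changes have come at the transition state, 34% on average (under 40% early, over 60% late), the transition state is early; the per cent of the stretch says where it lies on the way, which is another measure.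

How high is the climb? I get a barrier of 25.8 kcal/mol in electronic energy above the complex of the two partners at ωB97M-V/def2-TZVP//B3LYP-D3(BJ)/def2-SVP in the gas phase. Beside it stands a barrier of 22.5 kcal/mol in electronic energy above the complex of the two partners at B3LYP-D3(BJ)/def2-SVP in the gas phase. The blind forecast of 23.0 kcal/mol for the barrier in electronic energy above the complex of the two partners at B3LYP-D3(BJ)/def2-SVP in the gas phase lies 0.5 kcal/mol over the calculated value and counts as a hit.

Do the two new bonds change together or one after the other? C5-C8 reaches half of its change at 43% of the stretch of the path in which the bonds change, and C9-C1 reaches half of its change at 59% of that stretch. C5-C8 is further along than C9-C1 at the transition state. On the sequence, the blind forecast that C5-C8 would change before C9-C1 along the path has the numbers leaning its way: they put C5-C8 ahead, though not by enough on every measure for a firm call.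

I read C5-C8 and C9-C1 again. 48% into the stretch of the path in which the bonds change, the electronic energy at B3LYP-D3(BJ)/def2-SVP in the gas phase stands at 20.7 kcal/mol above the complex of the two partners; C5-C8 is 1.91 Å long (bond order 0.60), C9-C1 is 2.33 Å long (0.35). The point at 48% of that stretch is not the path's end: its energy stands 49.5 kcal/mol above the minimum at the product end of the path. The calculation gives a reaction energy of -28.8 kcal/mol in electronic energy between the minima at the two ends of the path at B3LYP-D3(BJ)/def2-SVP in the gas phase. The blind forecast that the path would run in one stage holds: the path runs in one stage.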